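Start with what you can see in the drawings. `CC[C:9](C)=[C:6]=O` is a ketene whose end carbon C9 carries a methyl and an ethyl group, with C6 next to it as the carbon bound to oxygen. Its partner is `O=[C:8]=[CH:1]Br` in the bromo member and `CC(C)[CH:1]=[C:8]=O` in the isopropyl member. What differs between the two pairs? One group, the one on C1. Where does that group sit? C1 is itself a reacting atom: C6-C1 forms there, and C9-C8 forms at its neighbour C8. C9-C6 and C1-C8 each drop to a single bond. The products, `CC[C@]1(C)C(=O)[C@H](Br)C1=O` and `CC[C@]1(C)C(=O)[C@H](C(C)C)C1=O`, are four-membered rings with two carbonyl groups.

What would you predict from the structures alone? The forecaster reasoned that C9 should be the better nucleophile of the two end carbons and that C9-C8 should be the decisive bond. It expected bromine on C1 to pull electron density away and to leave C8 more willing to accept the incoming pair. It expected the isopropyl group to push density toward the cumulene and to get in the way of the approaching ketene. Compact bromine should offer little resistance to that approach. The forecaster concluded that both effects should point the same way, so the bromo member should have the clearly lower barrier. It guessed a size for the gap as well.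

Unless something else is named, an energy here is an electronic energy at ωB97M-V/def2-TZVP on geometries from B3LYP-D3(BJ)/def2-SVP in the gas phase, and a barrier is counted from the separated molecules. On the order of the two members, the blind forecast that the bromo member would have the lower barrier holds: the barrier in electronic energy above the separated molecules at ωB97M-V/def2-TZVP//B3LYP-D3(BJ)/def2-SVP in the gas phase for the bromo member, 8.1 kcal/mol, is lower than that for the isopropyl member, 15.4 kcal/mol. The blind forecast of 4.0 kcal/mol for the gap by which the bromo member would lie below the other, both barriers taken in electronic energy above the separated molecules at ωB97M-V/def2-TZVP//B3LYP-D3(BJ)/def2-SVP in the gas phase, came out 3.3 kcal/mol too small. Put bromine in place of the isopropyl group on C1, and the barrier in electronic energy above the separated molecules at ωB97M-V/def2-TZVP//B3LYP-D3(BJ)/def2-SVP in the gas phase of the bromo member lies 7.3 kcal/mol below that of the isopropyl member.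

Now go to the transition state of each member. Charges are IAO charges and bond orders are Wiberg bond orders in the IAO basis, at B3LYP-D3(BJ)/def2-SVP. How far along is each one? The transition state is early in both members. Take the forming bonds one at a time: you ask about C6-C1, at the carbon with the changed group, and then about C9-C8. At the transition state of the bromo member, C6-C1 is less advanced than C9-C8, and C9-C8 is further along than C6-C1 at the transition state of the isopropyl member. Set side by side, the two members are about the same in the share of its change in bond order that C9-C8 has made, the share of its change in bond order that C6-C1 has made, the charge on C9, the charge on C6 and the charge on C8, all at the transition state.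

What charge sits on C1, the carbon that carries the change? The charge on C1 at the transition state of the bromo member, -0.42 e, is more negative than that at the transition state of the isopropyl member, -0.33 e.

Where does the step end? The reaction energy in electronic energy between the separate, relaxed molecules of the two sides at ωB97M-V/def2-TZVP//B3LYP-D3(BJ)/def2-SVP in the gas phase for the isopropyl member, -32.3 kcal/mol, is higher than that for the bromo member, -34.4 kcal/mol.

Last, come back to the two barriers: the barrier in electronic energy above the separated molecules at B3LYP-D3(BJ)/def2-SVP in the gas phase for the isopropyl member, 11.6 kcal/mol, is higher than that for the bromo member, 4.5 kcal/mol.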